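Which bonds change here? The drawing has to be read before any number is asked for: `C[C@H:5]1[O:8][C@H:4]1C#N>>C[C-:5]=[O+:8][CH2:4]C#N`.

On the left stands a three-membered ring made of two carbons and one oxygen. C5 carries a methyl group and the hydrogen H5. C4 carries a cyano group and a hydrogen of its own. O8 bridges the two carbons. On the right the ring is gone. C5-C4 breaks, C5-H5 breaks, and C4-H5 forms, so that C4 ends as a methylene carbon between O8 and the cyano group. C5 keeps its methyl group and its link to O8, drawn now as a double bond with a formal negative charge on the carbon and a formal positive charge on the oxygen; C5-O8 rises to a double bond. The hydrogen travels from one ring carbon to its neighbour while the link between these two carbons opens.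

A drawing shows only the start and the finish. How far has each of the four bonds come at the transition state?

Reactant end of the path, transition state, product end: in that order, the Wiberg orders (IAO basis, at B3LYP-D3(BJ)/def2-SVP) of the bonds that change: C4-H5 0.00, 0.56, 0.90; C5-H5 0.93, 0.33, 0.02; C5-C4 0.95, 0.38, 0.02; C5-O8 0.93, 0.98, 1.40.

Bond orders are a still picture. Which motion carries the molecule over the top? H5 is the atom that changes its partner, and C5 is the carbon it leaves, the one bearing the methyl group. As for the vibration, the transition state has a single imaginary frequency of 944i cm-1; of the stretching of the three forming and breaking bonds in that mode C5-H5 makes up the largest share, 69%.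

The product is drawn with two formal charges side by side, on C5 and on O8. Do the atoms bear anything like that in the calculation, and at which place on the path does it appear?

In e, and in the order reactant end of the path, transition state, product end, the named atoms bear these IAO charges, at B3LYP-D3(BJ)/def2-SVP: O8 -0.38, -0.36, -0.23; C5 0.11, 0.05, -0.03; H5 0.14, 0.19, 0.18; C4 0.03, -0.03, -0.07.

What does the climb itself do to the four atoms, the bridging oxygen, the two former ring carbons and the wandering hydrogen? By the computed charges, no labelled atom's charge moves by as much as 0.10 e on the way to the transition state. And how is the change divided between the two sides of the saddle point? Over the whole path, about half of the shift in charge on the named atoms is done by the transition state.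

One thing is still open: what does it cost to open the ring and carry the hydrogen across in the same step? The calculation finds a barrier in electronic energy above the minimum at the reactant end of the path at ωB97M-V/def2-TZVP//B3LYP-D3(BJ)/def2-SVP in the gas phase that comes to 79.9 kcal/mol.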